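`CS(=O)(=O)[N:5]=[N+:6]=[N-:2].NC(=O)[CH:8]=[CH2:4]`

N5-C8 and N2-C4 are the two bonds to be made in `CS(=O)(=O)[N:5]=[N+:6]=[N-:2].NC(=O)[CH:8]=[CH2:4]>>CS(=O)(=O)[N:5]1[N:6]=[N:2][CH2:4][C@H:8]1C(N)=O`. No bond breaks as drawn, though C8-C4 drops to a single bond, N5-N6 drops to a single bond, and a five-membered ring closes. As drawn, from left to right, this step is a 1,3-dipolar cycloaddition of an azide to an alkene. Partner A is `CS(=O)(=O)[N:5]=[N+:6]=[N-:2]`, which bears N2, N5 and N6, and partner B is `[CH2:4]=[CH:8]C(N)=O`, which bears C4 and C8.

On the nitrogen side, N5 carries the methanesulfonyl group, N6 stands in the middle of the chain, and N2 is its free end. On the carbon side, C8 carries the primary amide group and C4 is a bare methylene end. N5-C8 thus joins the two substituted atoms, and N2-C4 joins the two unsubstituted ends. The product holds N5, N6, N2, C4 and C8 in its ring, with N6 and N2 joined by a double bond as drawn.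

The drawing leaves open how long the forming bonds are at the saddle point. The optimised structure, with a single imaginary frequency of 364i cm-1, shows N5-C8 at 2.19 Å and N2-C4 at 2.04 Å at the transition state. The finished ring has an N5-C8 distance of 1.47 Å at the product end of the path and an N2-C4 distance of 1.48 Å. By bond order is meant the Wiberg bond order in the IAO basis, by charge the IAO charge, at B3LYP-D3(BJ)/def2-SVP. How far has each new bond come at the saddle point? The bond orders there are a bond order of 0.29 for N5-C8 at the transition state and a bond order of 0.42 for N2-C4. On the scale of the whole change, N5-C8 stands at 31% of its change in bond order, and N2-C4 stands at 42% of its change in bond order. The two forming bonds have made 37% of their change in bond order on average, and the saddle point is early. Within the partners, the saddle point has a bond order of 1.38 for N5-N6 at the transition state, a bond order of 1.50 for C8-C4 and a bond order of 2.09 for N6-N2. The path has a single stage.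

Which partner gives electrons at this point? In the calculation, partner B has given up 0.10 e of charge at the transition state, and partner A has taken up 0.10 e of charge at the transition state. Energies come next, and unless something else is named, an energy here is a free energy (harmonic, 1 M) at M06-2X/def2-TZVP on geometries from B3LYP-D3(BJ)/def2-SVP in the gas phase and a barrier is counted from the separated molecules. Turning to the frontier orbitals, the gap from the HOMO of partner B to the LUMO of partner A at B3LYP-D3(BJ)/def2-SVP, 4.8 eV, is smaller than the gap from the HOMO of partner A to the LUMO of partner B at B3LYP-D3(BJ)/def2-SVP, 7.2 eV.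

What does it cost to bend each partner into shape? Here the electronic distortion energy of partner A at B3LYP-D3(BJ)/def2-SVP in the gas phase, 27.1 kcal/mol, is larger than that of partner B, 7.3 kcal/mol. Alongside these costs stands an electronic interaction energy of -27.5 kcal/mol between the two distorted partners at the transition state at B3LYP-D3(BJ)/def2-SVP in the gas phase.

How high is the climb from the separated molecules? The step carries a barrier that comes to 31.6 kcal/mol above the separated molecules, in free energy (harmonic, 1 M) at M06-2X/def2-TZVP//B3LYP-D3(BJ)/def2-SVP in the gas phase. And where does the step end? On the product side, the calculation has a reaction energy of -12.6 kcal/mol between the separate, relaxed molecules of the two sides, in free energy (harmonic, 1 M) at M06-2X/def2-TZVP//B3LYP-D3(BJ)/def2-SVP in the gas phase.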